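Which groups sit on the reacting atoms? The step as drawn is `C[N+:7](=[CH2:4])[CH-:3]/[CH:9]=[C:6](/c1cccnc1)[CH3:8]>>C[N:7]([CH3:4])/[CH:3]=[CH:9]\[C:6](c1cccnc1)=[CH2:8]`. As drawn, from left to right, this step is a [1,6] shift of hydrogen from a methyl group, cis to the dipole on the far carbon of the vinyl group, to the methylene end of a vinyl azomethine ylide, giving an N-methyl-1-aminodiene.

Where does H8 start, and which carbon receives it? H8 starts on C8, the methyl carbon attached to C6. Besides C8, C6 carries a pyridine ring, joined through a ring carbon, and a double bond to C9. The receiving carbon, C4, is a methylene end double-bonded to N7. N7 bears the formal positive charge and a methyl group of its own. The formal negative charge stands on C3, the carbon between N7 and C9.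

Which bonds change? The H8-C8 bond breaks and the H8-C4 bond forms. C8-C6 rises to a double bond, and C9-C3 rises to a double bond. C6-C9 drops to a single bond, and N7-C4 drops to a single bond.

What is new in the product? The product is neutral, with two methyl groups on N7, one of them C4, and a terminal methylene, C8, on C6.

Barriers from the reactant at its lowest located minimum, in electronic energy, in the gas phase, on geometries optimised at B3LYP-D3(BJ)/def2-SVP. This step's barrier is 8.6 kcal/mol at M06-2X/def2-TZVP and 7.4 kcal/mol at ωB97M-V/def2-TZVP: it moves by -1.2 kcal/mol. In its class, 127 steps computed alike, the same change comes to -0.6 kcal/mol in the median and to between -1.2 kcal/mol and 0.0 kcal/mol in eight of ten: this step lies at the lower edge of that span. Take what M06-2X/def2-TZVP gives for the barrier of a next step computed alike, add the class's median, and the result estimates the ωB97M-V/def2-TZVP barrier within an allowance of 0.6 kcal/mol: in eight of ten cases or more a counted step stayed within the allowance. Left as they are, this step's two barriers are 1.2 kcal/mol apart; the median puts the sum at 8.0 kcal/mol, a distance of 0.6 kcal/mol: within the allowance. This step is itself among the 127 steps counted.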